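Take the step as drawn and look at what sits on the reacting atoms: `FC(F)(F)[C:4](CCCC/[CH:1]=[CH:3]/[CH:6]=[CH2:8])=[CH2:5]>>FC(F)(F)[C@:4]12CCCC[C@H:1]1[CH:3]=[CH:6][CH2:8][CH2:5]2`. The step drawn here, read from left to right, is an intramolecular Diels-Alder reaction. What does C4 carry in the reactant? It carries a trifluoromethyl group and a chain of four methylene groups, and it is doubly bonded to C5, a methylene end. Where does that chain lead? It leads to C1, which carries one hydrogen and begins the diene C1, C3, C6, C8. The other end of that diene, C8, is a second methylene end, and C3 and C6 carry one hydrogen each. The reactant is one open-chain molecule holding both the diene and the alkene. The product is also one molecule, with two six-membered rings fused along a shared bond. Which bonds are new? On the product side you find C8-C5 and C1-C4: these two bonds form. Which are gone? No bond breaks as drawn. C3-C1 drops to a single bond, C8-C6 drops to a single bond, C5-C4 drops to a single bond, and C6-C3 rises to a double bond. In the product, C4 carries the trifluoromethyl group, the chain, C1 and C5, while C1 carries the chain, C3, C4 and one hydrogen. The energies are electronic, in the gas phase; each reaction energy is taken between the reactant and the product, each at its lowest located minimum; the geometries come from B3LYP-D3(BJ)/def2-SVP and stay the same at both levels. This step's reaction energy reads -40.5 kcal/mol at B3LYP-D3(BJ)/def2-SVP and -42.5 kcal/mol at ωB97M-V/def2-TZVP: a shift of -2.0 kcal/mol. Within the class, over 360 counted steps, the median shift is -3.7 kcal/mol and eight of ten fall between -4.9 kcal/mol and -2.0 kcal/mol; this step is among those counted and lies at the upper end of that span. On a further step of the class, the class's rule gives its reaction energy at ωB97M-V/def2-TZVP as the one at B3LYP-D3(BJ)/def2-SVP less 3.7 kcal/mol, give or take 1.7 kcal/mol (how far the span above reaches from its median); such a margin covers the move from one level to the other and says nothing of the error left at the second. Worked on this step, -40.5 kcal/mol less 3.7 kcal/mol makes -44.2 kcal/mol; the value computed at ωB97M-V/def2-TZVP is -42.5 kcal/mol, a gap of 1.7 kcal/mol, inside the margin.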